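`N#C/[CH:9]=[CH:6]/[CH2:3][Si:4](F)(F)F>>N#C[C@@H:9]([CH:6]=[CH2:3])[Si:4](F)(F)F`

`F[Si:4](F)(F)[CH2:3]/[CH:6]=[CH:9]/c1cccnc1>>F[Si:4](F)(F)[C@@H:9](c1cccnc1)[CH:6]=[CH2:3]`

The two reactions shown share their class: either one, taken from left to right as drawn, is a 1,3-silyl shift of an allylsilane.

The single change between the two structures is the group on C9: a cyano group in the cyano member, a 3-pyridyl group in the 3-pyridyl member. On the left-hand side of each reaction, Si4, which carries three fluorine atoms, is bonded to the methylene carbon C3; C3 is bonded to C6, and C6 and C9 share the double bond. On the right-hand side, Si4 is bonded to C9, and C3 is the terminal carbon of a vinyl group on C9. In both members, Si4-C9 forms and Si4-C3 breaks. C3-C6 rises to a double bond, and C6-C9 drops to a single bond. C9 bears one hydrogen on both sides and is a stereocentre on the right-hand side. The varied group sits directly on C9, an atom whose bonds change, on both sides of each reaction. On the left-hand side, C9 stands two bonds from C3 and three from Si4. The group is joined to C9 through the nitrile carbon in the cyano member and through a ring carbon in the 3-pyridyl member, with the ring nitrogen two bonds from that ring carbon.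

Which member has the lower, that is the more negative, reaction energy is said only for differences above 1.0 kcal/mol; the four numbers rest on the structures optimised in the gas phase; one definition serves both members: right-hand side less left-hand side, taken between the reactant and the product, each at its lowest located minimum; neither the kind of energy nor the level changes: each number is an electronic reaction energy at B3LYP-D3(BJ)/def2-SVP.

The cyano member has a reaction energy of 7.3 kcal/mol in the gas phase, the 3-pyridyl member one of 6.0 kcal/mol, so that the 3-pyridyl member lies 1.3 kcal/mol lower.

In a conductor-like polarizable continuum model of toluene, 8.2 kcal/mol is computed as the reaction energy of the cyano member, 6.5 kcal/mol as that of the 3-pyridyl member: the 3-pyridyl member is lower in reaction energy by 1.7 kcal/mol.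

Run the 3-pyridyl member's reaction forwards and the cyano member's backwards, on paper: the energy of that exchange is the 3-pyridyl member's reaction energy less the cyano member's.

The shifts from the gas phase to the conductor-like model of toluene are +0.9 kcal/mol (the cyano member) and +0.5 kcal/mol (the 3-pyridyl member): the difference goes from -1.3 kcal/mol to -1.7 kcal/mol, a change of 0.4 kcal/mol.

In this class, where 241 pairs of 183 reactions are counted, by size, reaction energies shift by 0.1 kcal/mol in the median and differences change by 0.1 kcal/mol; eight in ten differences change by no more than 0.3 kcal/mol; ranking is possible in the gas phase for 133 pairs: in the conductor-like model of toluene the ranking comes out the same in 127, opposite in none, too close to call in 6; that count includes this pair.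

Given a further pair from this class, take the difference in the conductor-like model of toluene to be its value in the gas phase: within 0.3 kcal/mol of that value eight times out of ten; the ranking is kept in 127 of 133 ranked pairs; for a single reaction energy the median shift, 0.1 kcal/mol, is not above the 0.1 kcal/mol by which a difference changes; agreement between the two settings is counted; the accuracy of the continuum model is a separate matter.

This pair's own difference changes by 0.4 kcal/mol between the two settings, outside the rule's 0.3 kcal/mol; the ranking is the same both times: the 3-pyridyl member lies lower in the gas phase and in the conductor-like model of toluene.

How often such an estimate holds was counted on some computed cases of the class; for further cases it may hold less often.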